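Question: how high is the barrier for the addition of `N#C[C:8]#[C:5]C#N` to `[CH2:3]=[CH:1][C:4](=[CH2:2])CCC`, and what does each level of theory give for it?

Two bonds have to be made: C3-C8 forms and C2-C5 forms. No bond is broken outright. C3 and C2 are the two methylene ends of the four-carbon chain C3, C1, C4, C2 in `CCC[C:4]([CH:1]=[CH2:3])=[CH2:2]`, where C4 carries the propyl group. C8 and C5 are the two carbons of the central triple bond in `N#C[C:8]#[C:5]C#N`, and each of them carries a cyano group. As the ends join, C3-C1 drops to a single bond and C4-C2 drops to a single bond, while C1-C4 rises to a double bond. In the other molecule the triple bond C8-C5 drops to a double bond. The result is `CCC[C:4]1=[CH:1][CH2:3][C:8](C#N)=[C:5](C#N)[CH2:2]1`, a ring drawn with two double bonds, the propyl group on C4 and the cyano groups on C8 and C5.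

At the saddle point the reacting atoms C3, C1, C4, C2, C5 and C8 form a ring of six atoms. The saddle point and the minima on both sides were optimised at B3LYP-D3(BJ)/def2-SVP; every other level enters as a single point on those structures.

Three things are open. How high is the barrier at the level of the geometries? What do the other levels give for it? What energy does ring closure set free?

A convention comes in here: energies are given in electronic energy at B3LYP-D3(BJ)/def2-SVP in the gas phase, unless something else is named, and a barrier is counted from the separated molecules.

For the climb to the saddle point the calculation finds a barrier of 8.7 kcal/mol in electronic energy above the separated molecules at B3LYP-D3(BJ)/def2-SVP in the gas phase. Across the whole step the same level gives a reaction energy in electronic energy between the separate, relaxed molecules of the two sides at B3LYP-D3(BJ)/def2-SVP in the gas phase that comes to -69.1 kcal/mol.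

Next, the other functional with the first of its two basis sets. The single points yield a barrier of 12.2 kcal/mol in electronic energy above the separated molecules at M06-2X/6-311+G(d,p)//B3LYP-D3(BJ)/def2-SVP in the gas phase. As for the shift, set against B3LYP-D3(BJ)/def2-SVP, M06-2X/6-311+G(d,p)//B3LYP-D3(BJ)/def2-SVP raises the barrier, counted from the separated molecules, by 3.4 kcal/mol, both in electronic energy in the gas phase. The product side comes with a reaction energy in electronic energy between the separate, relaxed molecules of the two sides at M06-2X/6-311+G(d,p)//B3LYP-D3(BJ)/def2-SVP in the gas phase that comes to -70.5 kcal/mol.

Then the second basis set. Here the saddle point stands at a barrier of 13.5 kcal/mol in electronic energy above the separated molecules at M06-2X/def2-TZVP//B3LYP-D3(BJ)/def2-SVP in the gas phase. The step as a whole has a reaction energy in electronic energy between the separate, relaxed molecules of the two sides at M06-2X/def2-TZVP//B3LYP-D3(BJ)/def2-SVP in the gas phase that comes to -69.3 kcal/mol. As for the shift, set against B3LYP-D3(BJ)/def2-SVP, M06-2X/def2-TZVP//B3LYP-D3(BJ)/def2-SVP raises the barrier, counted from the separated molecules, by 4.8 kcal/mol, both in electronic energy in the gas phase.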